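`CCOC1=[CH:9][C@@H:8]2[N:6]=[N:2][C@@:10]1(C)[N:1]=[N:3]2`

A: C10-N1 and N3-C8 are the two bonds that have to break in `CCOC1=[CH:9][C@@H:8]2[N:6]=[N:2][C@@:10]1(C)[N:1]=[N:3]2>>CCOc1[c:10](C)[n:2][n:6][cH:8][cH:9]1.[N:3]#[N:1]`.

B: Nothing forms?

A: No new bond between separate atoms is drawn. N1 and N3 leave as `N#N`. What remains is `CCOc1ccnnc1C`, a six-membered ring with two adjacent nitrogens, an ethoxy group and a methyl group.

B: And the bonds that stay?

A: C10-N2, C8-N6 and C8-C9 are single in `CCOC1=[CH:9][C@@H:8]2[N:6]=[N:2][C@@:10]1(C)[N:1]=[N:3]2` and gain double-bond character in the ring of the product.

B: Name the step.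

A: The step drawn here, read from left to right, is a retro-Diels-Alder loss of dinitrogen from the bicyclic adduct of an azine and an alkyne.

B: How high is the saddle point, then, and is that one number or several?

A: Several, all for the same saddle point. Barriers are counted from the reactant at its lowest located minimum; unless something else is named they are given in electronic energy, in the gas phase, at ωB97M-V/def2-TZVP//B3LYP-D3(BJ)/def2-SVP. The calculation finds a barrier of 3.2 kcal/mol in electronic energy above the reactant at its lowest located minimum at ωB97M-V/def2-TZVP//B3LYP-D3(BJ)/def2-SVP in the gas phase.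

B: What comes with the zero-point energy?

A: The step then shows a barrier of 2.6 kcal/mol in electronic energy with zero-point energy above the reactant at its lowest located minimum at ωB97M-V/def2-TZVP//B3LYP-D3(BJ)/def2-SVP in the gas phase.

B: And the enthalpy?

A: The enthalpy of activation is the enthalpy of the saddle point minus that of the reactant at the same temperature. For this saddle point the figure is a barrier of 2.4 kcal/mol in enthalpy above the reactant at its lowest located minimum at ωB97M-V/def2-TZVP//B3LYP-D3(BJ)/def2-SVP in the gas phase.

B: Free energy next, with every mode treated as harmonic?

A: That treatment gives a barrier of 2.6 kcal/mol in free energy (harmonic, 1 atm) above the reactant at its lowest located minimum at ωB97M-V/def2-TZVP//B3LYP-D3(BJ)/def2-SVP in the gas phase.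

B: What about the low modes?

A: The scheme after Grimme leads to a barrier of 2.7 kcal/mol in free energy (low modes after Grimme, 1 atm) above the reactant at its lowest located minimum at ωB97M-V/def2-TZVP//B3LYP-D3(BJ)/def2-SVP in the gas phase.

B: And at the level of the geometry?

A: Going from electronic energy to free energy (low modes after Grimme, 1 atm) at B3LYP-D3(BJ)/def2-SVP in the gas phase moves the barrier, counted from the reactant at its lowest located minimum, by 0.5 kcal/mol, which counts as about the same.

B: Which numbers belong to the other standard state?

A: The harmonic treatment there gives a barrier of 2.6 kcal/mol in free energy (harmonic, 1 M) above the reactant at its lowest located minimum at ωB97M-V/def2-TZVP//B3LYP-D3(BJ)/def2-SVP in the gas phase. The scheme after Grimme there gives a barrier of 2.7 kcal/mol in free energy (low modes after Grimme, 1 M) above the reactant at its lowest located minimum at ωB97M-V/def2-TZVP//B3LYP-D3(BJ)/def2-SVP in the gas phase.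

B: Where does the step lead?

A: The step has a reaction energy of -65.2 kcal/mol in electronic energy between the minima at the two ends of the path at B3LYP-D3(BJ)/def2-SVP in the gas phase. The path shows a reaction energy of -65.7 kcal/mol in electronic energy between the minima at the two ends of the path at ωB97M-V/def2-TZVP//B3LYP-D3(BJ)/def2-SVP in the gas phase.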